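`C=C/[CH:7]=[CH:5]\[CH:3]=[CH:2]/[CH2:9]C(C)(C)C>>C=C[CH2:7]/[CH:5]=[CH:3]\[CH:2]=[CH:9]\C(C)(C)C`

`C=C/[CH:7]=[CH:5]\[CH:3]=[CH:2]/[CH2:9]c1ccoc1>>C=C[CH2:7]/[CH:5]=[CH:3]\[CH:2]=[CH:9]\c1ccoc1`

Read from left to right, both reactions drawn here are of one class: each is a [1,5]-sigmatropic hydrogen shift.

Same in both: an open chain of seven carbons, a conjugated triene. A terminal vinyl group hangs on C7, C5-C7 and C2-C3 are the other two double bonds, and C9, at the opposite end of the chain, is a methylene carrying H9 and the varied group. The reacting atoms are the same in both too: H9 shifts from C9 to C7, across the five-carbon stretch C9, C2, C3, C5, C7. H9-C7 forms and H9-C9 breaks. C2-C3 drops to a single bond, and so does C5-C7; C9-C2 rises to a double bond, and so does C3-C5. The one change is the group on C9. The tert-butyl member has a quaternary carbon with three methyl groups there; the 3-furyl member has a furan ring, five atoms with one oxygen, joined through its carbon at position three. Either way the group sits directly on a reacting atom, the carbon that gives up H9. Each product is a conjugated diene with double bonds C3-C5 and C9-C2, the varied group on C9, and C7 as a methylene linking the diene to the untouched vinyl group.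

The level and the medium stay the same throughout: B3LYP-D3(BJ)/def2-SVP, in the gas phase; which barrier is the lower is said only for gaps over 1.0 kcal/mol; one set of geometries, from B3LYP-D3(BJ)/def2-SVP, serves both kinds of energy, and the harmonic frequencies come from there too; a barrier means, for both members, the height above the reactant at its lowest located minimum; for the free energies every molecule counts as an ideal gas at 1 atm and 298.15 K.

For the tert-butyl member the barrier in electronic energy is 40.2 kcal/mol, for the 3-furyl member it is 36.4 kcal/mol; the gap is 3.8 kcal/mol, and the lower barrier is the 3-furyl member's.

The barriers in free energy are 37.5 kcal/mol for the tert-butyl member and 35.0 kcal/mol for the 3-furyl member; the 3-furyl member's is the lower by 2.5 kcal/mol.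

With the change of the kind of energy the tert-butyl member's barrier moves by -2.7 kcal/mol and the 3-furyl member's by -1.4 kcal/mol; taken as the 3-furyl member's barrier less the tert-butyl member's, the gap is -3.8 kcal/mol in electronic energy and -2.5 kcal/mol in free energy, a move of 1.3 kcal/mol.

For the 243 pairs counted in this class, which 139 reactions make up, a gap moves by 0.3 kcal/mol in the median where a barrier moves by 1.7 kcal/mol (sizes alone), and by 0.7 kcal/mol or less in eight pairs of ten; taken over the 113 pairs whose gap is called in electronic energy: the same order in free energy in 102, the other order in none, too close to call in 11; this pair is among those counted.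

For a further pair of this class, carry the gap over from electronic energy to free energy unchanged and allow 0.7 kcal/mol, which covers eight cases of ten; a barrier by itself moves by 1.7 kcal/mol in the median, at least twice as far as a gap (0.3 kcal/mol); how true the harmonic treatment is lies outside these numbers.

With 1.3 kcal/mol, the move of this pair's gap lies beyond the allowance of 0.7 kcal/mol; the pair's order holds: the 3-furyl member has the lower barrier in electronic energy and in free energy.

How often such an estimate holds was counted on some computed cases of the class; for further cases it may hold less often.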